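Look at the bonds in `C[C@@:1]12C[C@@H](Sc3ccccc3)[C@@H:9]([CH:7]=[N:4]1)[N:3]=[N:6]2>>C[C:1]1=[N:4][CH:7]=[CH:9][C@H](Sc2ccccc2)C1.[N:3]#[N:6]`: you have two to break, C1-N6 and N3-C9, and the drawing shows no new connection between two atoms. The pair N3 and N6 leaves as `[N:3]#[N:6]`, and what stays is the six-membered ring `C[C:1]1=[N:4][CH:7]=[CH:9][C@H](Sc2ccccc2)C1`. In that ring C1-N4 rises to a double bond, C9-C7 rises to a double bond and C7-N4 drops to a single bond, while N6-N3 rises to a triple bond. The step drawn here, read from left to right, is a retro-Diels-Alder loss of dinitrogen from the bridged adduct of an azine and an alkene or allene.

Now look at the two ends of the departing unit. C1 carries a methyl group and C9 a hydrogen, so the two ends differ. Does that difference show in the two bonds at the transition state? How far has each of them come there, and where does that point lie between reactant and product?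

Start with distances. The optimised reactant has a C1-N6 distance of 1.52 Å at the reactant end of the path and an N3-C9 distance of 1.52 Å. Now move to the saddle point: C1-N6 at the transition state, 1.78 Å, is shorter than N3-C9, 1.84 Å. For a measure of progress, you need bond orders, and the bond orders are of Wiberg's kind, in the IAO basis and the charges are IAO charges, at B3LYP-D3(BJ)/def2-SVP. What do they tell you about the two breaking bonds? The bond order of C1-N6 at the transition state, 0.60, and that of N3-C9, 0.57, are about the same. Measured against the product, C1-N6 has covered 34% of the way to its product bond order at the transition state, and N3-C9 has covered 38% of the way to its product bond order. N3-C9 and C1-N6 are about equally far along at the transition state, with a synchronicity of 0.95 at the transition state.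

And the bonds of the ring that stays? The saddle point has C1-N4 with a bond order of 1.22 at the transition state, C9-C7 with a bond order of 1.23 and C7-N4 with a bond order of 1.60. What motion carries the molecule across? You find a single imaginary frequency of 487i cm-1 there, and N3-C9 makes up 55% of the stretching of the two breaking bonds in the imaginary mode.

So where on the path are you? This is an early transition state, and the path has a single stage.

That leaves two questions: how high is the climb, and where does the step end? For the energies, the level is ωB97M-V/def2-TZVP//B3LYP-D3(BJ)/def2-SVP in the gas phase, the energies are given in free energy (harmonic, 1 atm) and a barrier is counted from the reactant at its lowest located minimum, unless something else is named. The calculation gives a barrier of 7.3 kcal/mol in free energy (harmonic, 1 atm) above the reactant at its lowest located minimum at ωB97M-V/def2-TZVP//B3LYP-D3(BJ)/def2-SVP in the gas phase. The step ends with a -52.6 kcal/mol reaction energy in free energy (harmonic, 1 atm) between the separate, relaxed molecules of the two sides at ωB97M-V/def2-TZVP//B3LYP-D3(BJ)/def2-SVP in the gas phase.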